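`O=c1o[cH:7][cH:5][cH:2][cH:8]1.COC[C:6](C(=O)OC)=[CH2:1]`

C6 carries an ester group and a methoxymethyl group, and its neighbour C1 is a bare methylene end. On the ring, C7 sits next to the ring oxygen and C8 sits next to the ring carbonyl. We write the whole step on the board: `O=c1o[cH:7][cH:5][cH:2][cH:8]1.COC[C:6](C(=O)OC)=[CH2:1]>>COC[C@@:6]1(C(=O)OC)[C@H:7]2OC(=O)[C@H:8]([CH:2]=[CH:5]2)[CH2:1]1`.

As drawn, from left to right, this step is a Diels-Alder reaction of a 2-pyrone with an alkene.

Two bonds form, C8-C1 and C7-C6. C1-C6, C5-C7 and C2-C8 drop to single bonds, C2-C5 rises to a double bond, and C6 ends up bearing four carbons in a bridged bicyclic lactone.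

What should we look for from these drawings alone? The forecaster reasoned that the ring would be a reluctant diene. It argued that delocalization through the ring oxygen and the carbonyl would be lost once C7 and C8 pyramidalized. It expected the ester on C6 to lower the empty orbital of the alkene and to help electrons flow from the ring. The forecaster judged that the fully substituted C6 would cost energy at the forming C7-C6 bond. The barrier was thought to lie above that of a simple open-chain diene. For the far end of the step, it reasoned that two new single bonds in place of two pi bonds would release a lot of energy. It thought that the lost delocalization and the bridged skeleton would eat into that gain. The quaternary centre at C6 was thought to take a further share. The reaction energy should be clearly negative and should stay short of what an unsubstituted pair would give.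

How high is the saddle point? The level is ωB97M-V/def2-TZVP//B3LYP-D3(BJ)/def2-SVP in the gas phase and the energies are given in electronic energy, unless something else is named; a barrier is counted from the separated molecules. The calculation places it at a barrier of 17.9 kcal/mol in electronic energy above the separated molecules at ωB97M-V/def2-TZVP//B3LYP-D3(BJ)/def2-SVP in the gas phase. The blind forecast of 25.0 kcal/mol for the barrier in electronic energy above the separated molecules at ωB97M-V/def2-TZVP//B3LYP-D3(BJ)/def2-SVP in the gas phase lies 7.1 kcal/mol over the calculated value.

Now we change the kind of energy and keep the structures. Zero-point energy is the vibrational energy that a molecule keeps even in its lowest state. With that term counted, we have a barrier of 19.6 kcal/mol in electronic energy with zero-point energy above the separated molecules at ωB97M-V/def2-TZVP//B3LYP-D3(BJ)/def2-SVP in the gas phase. Thermal terms bring us to a barrier of 18.9 kcal/mol in enthalpy above the separated molecules at ωB97M-V/def2-TZVP//B3LYP-D3(BJ)/def2-SVP in the gas phase. The harmonic free energy stands as a barrier of 33.8 kcal/mol in free energy (harmonic, 1 atm) above the separated molecules at ωB97M-V/def2-TZVP//B3LYP-D3(BJ)/def2-SVP in the gas phase. Treating the low modes after Grimme, we write a barrier of 34.3 kcal/mol in free energy (low modes after Grimme, 1 atm) above the separated molecules at ωB97M-V/def2-TZVP//B3LYP-D3(BJ)/def2-SVP in the gas phase. Then we switch the standard state, which gives a barrier of 31.9 kcal/mol in free energy (harmonic, 1 M) above the separated molecules at ωB97M-V/def2-TZVP//B3LYP-D3(BJ)/def2-SVP in the gas phase. The same switch with the Grimme treatment gives a barrier of 32.4 kcal/mol in free energy (low modes after Grimme, 1 M) above the separated molecules at ωB97M-V/def2-TZVP//B3LYP-D3(BJ)/def2-SVP in the gas phase.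

Next we hold the geometries and vary the functional. The barrier in electronic energy above the separated molecules in the gas phase, always with the saddle point and the minima on both sides as optimised at B3LYP-D3(BJ)/def2-SVP, comes to 12.8 kcal/mol at B3LYP-D3(BJ)/def2-SVP, 15.4 kcal/mol at M06-2X/6-311+G(d,p), 10.3 kcal/mol at PBE0-D3(BJ)/def2-SVP and 17.9 kcal/mol at ωB97M-V/def2-TZVP. Measured against the level of the geometry, going from B3LYP-D3(BJ)/def2-SVP to M06-2X/6-311+G(d,p)//B3LYP-D3(BJ)/def2-SVP, in electronic energy in the gas phase, raises the barrier, counted from the separated molecules, by 2.6 kcal/mol. On the same footing, going from B3LYP-D3(BJ)/def2-SVP to PBE0-D3(BJ)/def2-SVP//B3LYP-D3(BJ)/def2-SVP, in electronic energy in the gas phase, lowers the barrier, counted from the separated molecules, by 2.5 kcal/mol.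

Last, we surround the molecules with a continuum. Going from the gas phase to a conductor-like polarizable continuum model of acetonitrile at B3LYP-D3(BJ)/def2-SVP, in electronic energy, moves the barrier, counted from the separated molecules, by 0.3 kcal/mol, which counts as about the same. Likewise, going from the gas phase to the SMD (solvation model based on density) continuum model of acetonitrile at B3LYP-D3(BJ)/def2-SVP, in electronic energy, moves the barrier, counted from the separated molecules, by 0.3 kcal/mol, which counts as about the same. For the other solvent, going from the gas phase to a conductor-like polarizable continuum model of toluene at B3LYP-D3(BJ)/def2-SVP, in electronic energy, moves the barrier, counted from the separated molecules, by 0.1 kcal/mol, which counts as about the same. In its second model, going from the gas phase to the SMD (solvation model based on density) continuum model of toluene at B3LYP-D3(BJ)/def2-SVP, in electronic energy, moves the barrier, counted from the separated molecules, by 0.4 kcal/mol, which counts as about the same.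

Where does the step lead? The path ends with a reaction energy in electronic energy between the minima at the two ends of the path at ωB97M-V/def2-TZVP//B3LYP-D3(BJ)/def2-SVP in the gas phase that comes to -23.8 kcal/mol. The geometry's own functional has a reaction energy in electronic energy between the minima at the two ends of the path at B3LYP-D3(BJ)/def2-SVP in the gas phase that comes to -17.1 kcal/mol. The calculation also holds a reaction energy in electronic energy between the separate, relaxed molecules of the two sides at ωB97M-V/def2-TZVP//B3LYP-D3(BJ)/def2-SVP in the gas phase that comes to -31.1 kcal/mol. The blind forecast of -21.0 kcal/mol for the reaction energy in electronic energy between the separate, relaxed molecules of the two sides at ωB97M-V/def2-TZVP//B3LYP-D3(BJ)/def2-SVP in the gas phase lies 10.1 kcal/mol over the calculated value.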